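Look at which groups sit on the reacting atoms in this reaction as drawn: `CC[C:4](C)=[N+:1]=[N-:5].CS[C:8]#[CH:7]>>CC[C@@:4]1(C)[N:1]=[N:5][CH:7]=[C:8]1SC`. The step drawn here, read from left to right, is a 1,3-dipolar cycloaddition of a diazo compound to an alkyne.

What do you have on the left? In `CC[C:4](C)=[N+:1]=[N-:5]`, C4 carries two alkyl groups, one methyl and one ethyl, and no hydrogen. C4 is double-bonded to N1, and N1 is double-bonded to N5, the end of the chain. N1 bears the formal positive charge and N5 the formal negative one.

And the partner? In `[CH:7]#[C:8]SC`, a triple bond joins C7 and C8. C7 carries one hydrogen and nothing else. C8 carries a sulfur atom, and that sulfur bears a methyl group. The two ends of the triple bond therefore differ: one has the hydrogen, the other the sulfur.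

Which atoms become connected? The labels answer that. C4 binds C8, the carbon with the sulfur, and N5 binds C7, the carbon with the hydrogen. So two bonds form, C4-C8 and N5-C7. What happens to the bonds that are already there? C4-N1 drops to a single bond, and C8-C7 drops to a double bond. The methyl and ethyl groups on C4 and the methyl group on sulfur take no part in these changes.

What is new in `CC[C@@:4]1(C)[N:1]=[N:5][CH:7]=[C:8]1SC`? It has a ring of five atoms, made up of C4, N1, N5, C7 and C8, and it is drawn with no formal charges. C4 now bears four different groups: methyl, ethyl, N1 and C8. It is drawn with one definite configuration.

In this class two molecules meet at the saddle point; level, geometries and harmonic frequencies: B3LYP-D3(BJ)/def2-SVP; ideal gases, 298.15 K, 1 atm each; barriers count from the separated molecules. From electronic to Gibbs free energy a barrier adds three changes: zero-point energy, thermal enthalpy, and entropy times minus the temperature. This reaction's barrier: 5.7 kcal/mol in electronic energy, 19.5 kcal/mol in free energy; the correction is +13.8 kcal/mol. Two molecules become one unit at the saddle point, so free motion turns into vibration: the entropy term alone comes to +13.3 kcal/mol. In the 227 reactions counted for this class the median correction is +12.8 kcal/mol, four in five from +11.6 kcal/mol to +14.4 kcal/mol; here it lies inside that range. For a further reaction of the class: its electronic barrier plus 12.8 kcal/mol, margin 1.6 kcal/mol: enough in at least four of five counted reactions. 5.7 kcal/mol plus 12.8 kcal/mol makes 18.5 kcal/mol; computed: 19.5 kcal/mol; the gap, 1.0 kcal/mol, lies inside the margin.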